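In `O=c1o[cH:5][cH:2][cH:1][c:3]1Cl`, a six-membered ring, C3 bears the chlorine and stands next to the carbonyl carbon, while C5 bears a hydrogen and stands next to the ring oxygen. C1 and C2 lie between these two atoms, and each bears a hydrogen. In `CS[C:4]#[C:6]C`, C4 bears the methylthio group, bonded through its sulfur, and C6 bears a methyl group.

What does the step make of these two molecules? As drawn, the reaction is `O=c1o[cH:5][cH:2][cH:1][c:3]1Cl.CS[C:4]#[C:6]C>>CS[C:4]1=[C:6](C)[C@H:5]2OC(=O)[C@:3]1(Cl)[CH:1]=[CH:2]2`. The step drawn here, read from left to right, is a Diels-Alder reaction of a 2-pyrone with an alkyne.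

Which new bonds join the molecules? C3-C4 forms and C5-C6 forms. The carbon with the chlorine is thus joined to the carbon with the methylthio group, and the ring carbon with the hydrogen is joined to the carbon with the methyl group.

What becomes of the bonds already present? In the ring, C3-C1 drops to a single bond, C2-C5 drops to a single bond, and C1-C2 rises to a double bond. C4-C6, a triple bond in the alkyne, is a double bond in the product. No atom leaves.

What is new in `CS[C:4]1=[C:6](C)[C@H:5]2OC(=O)[C@:3]1(Cl)[CH:1]=[CH:2]2`? A six-membered carbon ring runs through C3, C4, C6, C5, C2 and C1, and the ester link of the old ring now bridges C3 and C5 across it. C3 bears the chlorine, the carbonyl carbon, C1 and C4; C5 bears the hydrogen, the ring oxygen, C2 and C6.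

The geometries come from B3LYP-D3(BJ)/def2-SVP; the barriers, electronic energies in the gas phase, count from the separated molecules. This step's barrier is 22.2 kcal/mol at M06-2X/def2-TZVP and 21.7 kcal/mol at ωB97M-V/def2-TZVP: it moves by -0.5 kcal/mol. In its class, 77 steps computed alike, the same change comes to -0.6 kcal/mol in the median and to between -0.9 kcal/mol and +0.1 kcal/mol in eight of ten: this step lies inside that span. The barrier at M06-2X/def2-TZVP with the class's median added came within 0.7 kcal/mol of the barrier at ωB97M-V/def2-TZVP in eight of ten or more of these steps: allow for as much on a next step of the class. On this step itself 22.2 kcal/mol with the median added gives 21.6 kcal/mol, 0.1 kcal/mol from the 21.7 kcal/mol at ωB97M-V/def2-TZVP: within that allowance; with nothing added the two barriers lie 0.5 kcal/mol apart; this step is one of the 77 steps counted.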